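`C[Si:5](C)(C)[N:7]1CC[C@@H](C(F)F)[C:6]1=[O:3]>>C[Si:5](C)(C)[O:3][C:6]1=[N:7]CC[C@H]1C(F)F`

`C[Si:5](C)(C)[N:7]1CCC[C:6]1=[O:3]>>C[Si:5](C)(C)[O:3][C:6]1=[N:7]CCC1`

Read from left to right, both reactions drawn here are of one class: each is a 1,3-shift of a silyl group from nitrogen to oxygen.

The single change between the two structures is one substituent on one ring carbon: the difluoromethyl member bears a difluoromethyl group there, and the hydrogen member bears a hydrogen atom. Each reactant is a five-membered lactam whose ring consists of the nitrogen N7, the carbonyl carbon C6 and three other carbons. A trimethylsilyl group is attached to N7 through its silicon Si5, and the carbonyl oxygen O3 stands on C6. In both reactions Si5-O3 forms and Si5-N7 breaks. In the same step N7-C6 rises to a double bond and C6-O3 drops to a single bond. The varied position is the ring carbon bonded to C6: it lies next to the atom that links N7 and O3, and none of its own bonds forms or breaks. Each product is a cyclic silyl imidate with the same five-membered ring and the trimethylsilyl group on O3; the product of the difluoromethyl member retains its difluoromethyl group on the ring carbon next to C6.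

The zero of both barriers is the reactant at its lowest located minimum; no structure is optimised anew for the other kind of energy: geometries and harmonic frequencies are those of B3LYP-D3(BJ)/def2-SVP; the level B3LYP-D3(BJ)/def2-SVP and the gas phase apply to every barrier here; two barriers that lie 1.0 kcal/mol or less apart count as too close to call; the free energies are for 298.15 K, each molecule taken as an ideal gas at 1 atm. In electronic energy the barrier is 29.0 kcal/mol for the difluoromethyl member and 27.6 kcal/mol for the hydrogen member; the hydrogen member's is the lower by 1.4 kcal/mol. The difluoromethyl member comes to a barrier of 28.5 kcal/mol in free energy, the hydrogen member to one of 27.4 kcal/mol; between the two lies a gap of 1.1 kcal/mol, the hydrogen member being the lower. Going from electronic energy to free energy, the barrier of the difluoromethyl member moves by -0.5 kcal/mol, that of the hydrogen member by -0.2 kcal/mol; taken as the hydrogen member's barrier less the difluoromethyl member's, the gap is -1.4 kcal/mol in electronic energy and -1.1 kcal/mol in free energy, a move of 0.3 kcal/mol. For the 236 pairs counted in this class, which 163 reactions make up, a single barrier moves by a median of 0.6 kcal/mol, the gap of a pair by a median of 0.5 kcal/mol, signs left aside; eight of ten gaps stay within 1.2 kcal/mol; the order that is called in electronic energy, in 158 pairs, stands in free energy in 127, is turned round in 2 and is too close to call in 29; the class's count takes in this pair too. Turning to a further pair of the class, the gap in electronic energy stands for the gap in free energy, give or take 1.2 kcal/mol in eight cases of ten; the barriers themselves move somewhat further: 0.6 kcal/mol in the median against 0.5 kcal/mol, less than twice as far; these numbers are on the change of the kind of energy alone, not on how true the harmonic treatment is. For this pair the gap's move is 0.3 kcal/mol: within the 1.2 kcal/mol that covers eight cases of ten; the order of the two holds, with the hydrogen member the lower in electronic energy as in free energy.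

How often such an estimate holds was counted on some computed cases of the class; for further cases it may hold less often.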